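I start from the drawing, `C[N:2]=[N+:1]=[N-:3].Brc1ccc([C:5]#[CH:7])cc1>>C[n:2]1[n:1][n:3][cH:7][c:5]1-c1ccc(Br)cc1`. The methyl group sits on N2. The azide chain runs N2, N1, N3, and N3 is the bare terminal nitrogen. The alkyne runs from C5 to C7. C5 carries the ring with bromine in the para position, and C7 carries a hydrogen. So the methyl-bearing nitrogen meets the aryl-bearing carbon. I commit to the two new bonds: N2-C5 forms, and N3-C7 forms. The drawn product has a five-membered ring, with the aryl group and the methyl group on neighbouring ring atoms.

As drawn, from left to right, this step is a 1,3-dipolar cycloaddition of an azide to an alkyne.

What would someone reason from the structures alone, before any calculation? The forecaster reasoned that an addition without a catalyst would be intrinsically slow. It thought the para bromine would make the aryl group mildly withdrawing. It reasoned that this should narrow the frontier gap with the azide and help a little. The forecaster expected repulsion between the aryl group and the methyl group as the two molecules came together.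

I take the energy of the whole step the same way. The forecaster reasoned that two high-energy pi bonds would be traded for two strong sigma bonds. It expected a negative reaction energy from that trade. It assumed that twisting of the aryl group would impair its conjugation with the new ring. That twisting should take a little off the energy released.

Now I need real energies. Energies are given in electronic energy at ωB97M-V/def2-TZVP//B3LYP-D3(BJ)/def2-SVP in the gas phase and a barrier is counted from the separated molecules, unless something else is named.

How high is the climb? The calculation gives a 19.0 kcal/mol barrier in electronic energy above the separated molecules at ωB97M-V/def2-TZVP//B3LYP-D3(BJ)/def2-SVP in the gas phase. The blind forecast of 26.0 kcal/mol for the barrier in electronic energy above the separated molecules at ωB97M-V/def2-TZVP//B3LYP-D3(BJ)/def2-SVP in the gas phase came out 7.0 kcal/mol too high.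

I keep that as my reference point and go on. Next I keep the geometries and change the method. Across the methods, the barrier in electronic energy above the separated molecules in the gas phase, always with the saddle point and the minima on both sides as optimised at B3LYP-D3(BJ)/def2-SVP, comes to 13.3 kcal/mol at B3LYP-D3(BJ)/def2-SVP, 12.1 kcal/mol at B3LYP-D3(BJ)/6-31G(d), 16.2 kcal/mol at PBE0-D3(BJ)/def2-TZVP and 19.0 kcal/mol at ωB97M-V/def2-TZVP. I want two of these as shifts. With B3LYP-D3(BJ)/def2-SVP as the reference, B3LYP-D3(BJ)/6-31G(d)//B3LYP-D3(BJ)/def2-SVP gives a barrier, counted from the separated molecules, that is 1.2 kcal/mol lower, in electronic energy in the gas phase. Then, with B3LYP-D3(BJ)/def2-SVP as the reference, PBE0-D3(BJ)/def2-TZVP//B3LYP-D3(BJ)/def2-SVP gives a barrier, counted from the separated molecules, that is 2.9 kcal/mol higher, in electronic energy in the gas phase.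

Solvent comes last. I take one medium at a time, with two models each. The barrier, counted from the separated molecules, rises by 2.2 kcal/mol on the way from the gas phase into a conductor-like polarizable continuum model of acetonitrile, at B3LYP-D3(BJ)/def2-SVP, in electronic energy. Then, the barrier, counted from the separated molecules, rises by 1.2 kcal/mol on the way from the gas phase into the SMD (solvation model based on density) continuum model of acetonitrile, at B3LYP-D3(BJ)/def2-SVP, in electronic energy. I switch to the second medium. The barrier, counted from the separated molecules, rises by 1.3 kcal/mol on the way from the gas phase into a conductor-like polarizable continuum model of toluene, at B3LYP-D3(BJ)/def2-SVP, in electronic energy. Then, the barrier, counted from the separated molecules, moves by 0.1 kcal/mol on the way from the gas phase into the SMD (solvation model based on density) continuum model of toluene, at B3LYP-D3(BJ)/def2-SVP, in electronic energy: the two values count as about the same.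

Now I follow the path to where it leads. The path has a -69.7 kcal/mol reaction energy in electronic energy between the minima at the two ends of the path at ωB97M-V/def2-TZVP//B3LYP-D3(BJ)/def2-SVP in the gas phase. The geometry method gives a -67.7 kcal/mol reaction energy in electronic energy between the minima at the two ends of the path at B3LYP-D3(BJ)/def2-SVP in the gas phase. The step shows a -74.2 kcal/mol reaction energy in electronic energy between the separate, relaxed molecules of the two sides at ωB97M-V/def2-TZVP//B3LYP-D3(BJ)/def2-SVP in the gas phase. The blind forecast of -60.0 kcal/mol for the reaction energy in electronic energy between the separate, relaxed molecules of the two sides at ωB97M-V/def2-TZVP//B3LYP-D3(BJ)/def2-SVP in the gas phase came out 14.2 kcal/mol too high.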